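We begin with what the forecaster could see, and what it could not. It saw the structures, the bonds that change, the level and the medium, and it saw no number of the calculation.

Here is the step on the board: `c1cc(cc2C(N(CCOC(=S)N(C(c3cccn[c:4]3[Cl:9])=O)c3ccc(Cl)cc3)C(c12)=O)=O)C.c1n[n-:6]cc1>>[n:6]1(nccc1)-[c:4]1ncccc1C(=O)N(C(OCCN1C(=O)c2ccc(cc2C1=O)C)=S)c1ccc(Cl)cc1.[Cl-:9]`. The change drawn is an attack by an anionic nucleophile on an aromatic carbon that bears a halogen. In the substrate, C4 is the pyridine carbon that bears Cl9, and it stands between the ring nitrogen and the ring carbon that carries the carbonyl group. In the pyrazolide, N6 carries the formal negative charge. The C4-N6 bond forms and the C4-Cl9 bond breaks.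

The forecaster reasoned that the ring nitrogen and the neighbouring carbonyl could both accept negative charge, and it judged C4 strongly activated. It thought the pyrazolide a fairly weak nucleophile and chloride a good leaving group. Attack on the ring should carry a cost, and that cost should be only partly repaid by charge delocalisation. In the gas phase the bare anion should bind strongly to the substrate, and counting from that bound pair would remove the benefit of the attraction. The forecaster judged that the activation should weigh heavier than those costs. It pictured a saddle point dominated by addition, with the departure of chloride lagging behind the attack. The C4-N6 bond should be clearly longer there than in the product, and the C4-Cl9 bond should be stretched past its normal length.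

Now we bring in the calculation. Behind both geometries and energies stands the neural network potential OrbMol v2. The measure is gas-phase free energy (low modes after Grimme, 1 atm and 298 K), from the complex of both partners.

How high is the saddle point? We write down a 20.6 kcal/mol barrier. The blind forecast of 15.0 kcal/mol for the barrier ended up 5.6 kcal/mol too low. For the balance of the whole step, the board takes a reaction energy that comes to -25.2 kcal/mol from one end of the path to the other, the products staying together as one complex. Just one starting conformer and arrangement of the partners was followed.

Now the two bonds. Charges and Wiberg bond orders were taken from GFN2-xTB. The new bond C4-N6 comes with a bond order of 0.37 for C4-N6 in the transition state. The product side has C4-N6 of length 1.42 Å at the end of the path, and the saddle point has C4-N6 measuring 2.04 Å in the transition structure. The forecast of 1.85 Å for C4-N6 was 0.19 Å too short.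

We turn to the bond to chlorine, where the saddle point carries a bond order of 0.94 for C4-Cl9. The reactant side has C4-Cl9 at 1.75 Å at the reactant end of the path, and the saddle point has C4-Cl9 of length 1.77 Å at the saddle. The guess of 2.05 Å for C4-Cl9 ended up 0.28 Å too long. The potential mimics ωB97M-V in def2-TZVPD. The energy of the saddle point was lowered by three tenths of a kcal/mol, a correction fitted to DFT on similar steps.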